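`O=C(C(F)(F)F)[C:1]([CH:5]=[C:7]=[O:9])=[O:2].[CH2:6]=[O:8]>>O=C(C(F)(F)F)[C:1]1=[CH:5][C:7](=[O:9])[O:8][CH2:6][O:2]1`

`FC(F)(F)[C:1]([CH:5]=[C:7]=[O:9])=[O:2].[CH2:6]=[O:8]>>FC(F)(F)[C:1]1=[CH:5][C:7](=[O:9])[O:8][CH2:6][O:2]1`

As drawn, from left to right, either reaction is a [4+2] cycloaddition of an alpha-oxoketene with a carbonyl compound to a 1,3-dioxin-4-one.

Both reactions share the same reacting framework. Formaldehyde, with carbon C6 and oxygen O8, adds to a chain of four atoms: the ketone oxygen O2 on C1, then C5, a carbon bearing one hydrogen, and the ketene carbon C7, which carries O9. Two bonds form, the same two in either member: O2-C6 joins the ketone oxygen to the formaldehyde carbon, and C7-O8 joins the ketene carbon to the formaldehyde oxygen. As drawn, no bond breaks. C6-O8, O2-C1 and C5-C7 each drops to a single bond, and C1-C5 rises to a double bond.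

The one group that is changed stands on C1. In the trifluoroacetyl member it is a trifluoroacetyl group, attached through its carbonyl carbon, which gives that member a second ketone carbonyl; in the trifluoromethyl member it is a trifluoromethyl group, attached through its carbon. C1 gains no new neighbour in either reaction, and it is bonded directly to O2, which gains the new bond to C6.

Each product holds a six-membered ring with two ring oxygens separated by a methylene carbon. In that ring C7 carries O9 as a carbonyl oxygen, and the changed group remains on C1, at the ring double bond to C5.

The geometries come from B3LYP-D3(BJ)/def2-SVP for both levels; a barrier means, for both members, the height above the separated molecules; the barriers are given in electronic energy, in the gas phase; no lower barrier is named where the two lie within 1.0 kcal/mol.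

At M06-2X/def2-TZVP, the trifluoroacetyl member has a barrier of 4.3 kcal/mol and the trifluoromethyl member one of 3.0 kcal/mol; the trifluoromethyl member's is the lower by 1.3 kcal/mol.

At ωB97M-V/def2-TZVP the calculation gives 3.4 kcal/mol for the trifluoroacetyl member and 2.3 kcal/mol for the trifluoromethyl member: the trifluoromethyl member has the lower barrier, by 1.1 kcal/mol.

Going from M06-2X/def2-TZVP to ωB97M-V/def2-TZVP, the barrier of the trifluoroacetyl member moves by -0.9 kcal/mol, that of the trifluoromethyl member by -0.7 kcal/mol; the gap between the two, counted as the trifluoromethyl member's barrier less the trifluoroacetyl member's, changes from -1.3 kcal/mol to -1.1 kcal/mol, by 0.2 kcal/mol.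

Taking the counted pairs of the class together, 628 pairs of 377 reactions, 1.3 kcal/mol is the median size of a barrier's move and 0.3 kcal/mol that of a gap's; eight of ten gaps move by 0.6 kcal/mol or less; the order that is called at M06-2X/def2-TZVP, in 302 pairs, stands at ωB97M-V/def2-TZVP in 245, is turned round in none and is too close to call in 57; the count takes in this pair too.

As for a further pair of this class, the gap at M06-2X/def2-TZVP stands for the gap at ωB97M-V/def2-TZVP, give or take 0.6 kcal/mol in eight cases of ten; a barrier by itself moves by 1.3 kcal/mol in the median, at least twice as far as a gap (0.3 kcal/mol); how true either level is lies outside these numbers.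

Worked on this pair: a move of 0.2 kcal/mol, within the allowance of 0.6 kcal/mol; and the order stands: the lower barrier is the trifluoromethyl member's at M06-2X/def2-TZVP and at ωB97M-V/def2-TZVP.

How often such an estimate holds was counted on some computed cases of the class; for further cases it may hold less often.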